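`N#Cc1ccc(-c2ccc[c:6]([N+:1]#[C-:3])c2)cc1`

The reacting atoms of this step lie in a single group on one ring of a biaryl. The ring carbon C6 carries an isocyano group, attached through N1, and C3 is the terminal atom of that group. The reaction as drawn is `N#Cc1ccc(-c2ccc[c:6]([N+:1]#[C-:3])c2)cc1>>N#Cc1ccc(-c2ccc[c:6]([C:3]#[N:1])c2)cc1`. As drawn, from left to right, this step is a rearrangement of an isocyanide to a nitrile. In the reactant, N1 is bound to C6 on one side and to C3 on the other, the link to C3 being drawn as a triple bond. The drawing places a formal positive charge on N1 and a formal negative charge on C3, and C3 has no other neighbour. C6 is an aromatic ring carbon, and both ring carbons next to it bear hydrogen. The second benzene ring is attached meta to C6, with one hydrogen-bearing ring carbon between the two points of attachment. That second ring carries a cyano group para to the bond that joins the rings. The atoms of this cyano group bear no labels and take no part in the bonds that change. No atom enters or leaves, and both rings and the bond between them are drawn alike on the two sides of the reaction. One bond breaks and one forms: C6-N1 breaks and C6-C3 forms. In the product, C6 bears C3, C3 is triply bound to N1, which is now terminal, and neither atom carries a formal charge; each ring of the product bears one cyano group. Barriers from the reactant at its lowest located minimum, in electronic energy, in the gas phase, on geometries optimised at B3LYP-D3(BJ)/def2-SVP. At B3LYP-D3(BJ)/def2-SVP this step's barrier is 42.2 kcal/mol, at ωB97M-V/def2-TZVP 37.1 kcal/mol: a move by -5.1 kcal/mol. Among the 192 steps of its class computed alike the median move is -5.0 kcal/mol; between -5.7 kcal/mol and -4.8 kcal/mol lie eight of ten: this step lies inside that span. For a next step of this class computed alike: add the class's median to the barrier at B3LYP-D3(BJ)/def2-SVP and allow for 0.7 kcal/mol: so near the sum came to the barrier at ωB97M-V/def2-TZVP in eight of ten or more of these steps. Held against this step: the sum, 37.2 kcal/mol, lies 0.1 kcal/mol from the barrier at ωB97M-V/def2-TZVP, 37.1 kcal/mol: inside the allowance.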